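Start with what you can read off the drawing, and look at the groups on and next to the atoms that react in `[Cl:2][C:6][Cl:5].CC(C)(c1cccc(Cl)c1)[C:3]#[CH:1]>>CC(C)(c1cccc(Cl)c1)[C:3]1=[CH:1][C@:6]1([Cl:2])[Cl:5]`. The step drawn here, read from left to right, is an addition of a singlet carbene to an alkyne (a cyclopropene forms). What does the first partner bring? It is dichlorocarbene: a single carbon, C6, with two chlorine atoms, Cl2 and Cl5, and nothing else attached to it. And the second partner? It is a terminal alkyne, with the triple bond between C1 and C3. C1 stands at the end of the chain and bears one hydrogen. C3 bears no hydrogen; its substituent is a quaternary carbon, and that carbon carries two methyl groups and a phenyl ring. Where is the chlorine on that ring? It stands in the meta position to the quaternary carbon. You now have chlorine in two places, so keep them apart: Cl2 and Cl5 sit on a reacting atom, while the third chlorine sits on the phenyl ring, several bonds from C3. Which bonds change? Two new bonds reach the carbene carbon: C6-C1 forms and C6-C3 forms. Both end at C6, so that one atom links the two alkyne carbons. C1-C3 drops to a double bond. What is new on the right of the arrow? You find a three-membered ring of C1, C3 and C6, with the double bond inside it. C6 now bears two ring bonds and its two chlorine atoms, C1 its hydrogen, and C3 the quaternary carbon. Electronic energies in the gas phase, barriers from the complex of the two partners; both levels on geometries from B3LYP-D3(BJ)/def2-SVP. From the separated molecules this step's barrier at B3LYP-D3(BJ)/def2-SVP reads -3.6 kcal/mol: the minus sign means that the saddle point lies below them; they first bind to a complex 7.0 kcal/mol below them, and from that complex the barriers here are counted. Keep basis-set superposition in mind: with a double-zeta basis, partners that sit close use each other's basis functions, so the complex and the saddle point both come out a few kcal/mol too low relative to the separated molecules. At B3LYP-D3(BJ)/def2-SVP this step's barrier is 3.4 kcal/mol, at ωB97M-V/def2-TZVP 6.9 kcal/mol: a move by +3.5 kcal/mol. The 111 steps of its class computed alike show +3.5 kcal/mol in the median for that change, eight of ten between +2.4 kcal/mol and +5.5 kcal/mol: this step lies inside that span. Add the class's median to a barrier at B3LYP-D3(BJ)/def2-SVP: in eight of ten or more of these steps the sum lay within 2.0 kcal/mol of the barrier at ωB97M-V/def2-TZVP; on a next step of the class allow for as much. For this step the sum is 6.9 kcal/mol and the barrier at ωB97M-V/def2-TZVP 6.9 kcal/mol: 0.0 kcal/mol apart, within the allowance; without the median added the miss is 3.5 kcal/mol; this step is one of the 111 steps counted.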